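How far does the barrier of this step move between two kinds of calculation, and what should I allow for on a next step of its kind?

Look first at the groups on and next to the reacting atoms in the drawing: `C[OH:9].[H]/N=[CH:7]/[C:8](=C)N(C)C>>C=[CH:8]N(C)C.[H]/N=[CH:7]/[O:9]C`. A carbon-hydrogen bond forms, a carbon-oxygen bond forms, a carbon-carbon bond breaks and a hydrogen-oxygen bond breaks: this pattern the step shares with the other members of its class, steps that start from two molecules, all from a public data set, all recomputed alike. Membership goes by the changing bonds and by which of them share an atom, not by what else the molecules bear; the largest member has 10 non-hydrogen atoms.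

The small molecule is methanol, and its O9 carries a methyl group and H9. H9 is the one hydrogen on an oxygen in either reactant. In the other molecule, a single bond joins C7 and C8. C7 is an imine carbon: it carries one hydrogen and a double bond to a nitrogen that bears a hydrogen of its own. C8 is an alkene carbon: it carries a methylene end through a double bond and a dimethylamino group, and it bears no hydrogen as drawn. Each carbon of C7-C8 therefore has a nitrogen on it, doubly bonded at C7 and singly bonded at C8. O9-H9 breaks and C7-C8 breaks, while H9 moves to C8 in the new bond C8-H9 and O9 moves to C7 in the new bond C7-O9. At the saddle point, C7, C8, H9 and O9 form a ring of four atoms. In the products, C8 bears the former H9 where it held C7, and C7 bears the methoxy oxygen O9 where it held C8.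

Geometries from B3LYP-D3(BJ)/def2-SVP; on them electronic energies in the gas phase, barriers from the separated molecules. 79.5 kcal/mol at M06-2X/def2-TZVP, 79.4 kcal/mol at ωB97M-V/def2-TZVP: this step's barrier moves by -0.1 kcal/mol between the two. Its class, 69 steps computed alike, has a median of -0.3 kcal/mol for that change, with eight of ten from -1.3 kcal/mol to +0.2 kcal/mol: this step lies inside that span. In the median the class hardly moves, by -0.3 kcal/mol: what matters is the allowance; what carries over to a next step computed alike is the barrier at M06-2X/def2-TZVP plus the class's median, with an allowance of 1.0 kcal/mol, as an estimate of the barrier at ωB97M-V/def2-TZVP: in the class itself that held for eight of ten or more of the steps. Taken as it is, this step's barrier at M06-2X/def2-TZVP misses the one at ωB97M-V/def2-TZVP by 0.1 kcal/mol; the sum with the median, 79.2 kcal/mol, is 0.2 kcal/mol off, within the allowance; for this one step adding the median widens the miss. This step is one of the 69 steps counted.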